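`C1CC1[N+:7](=[CH2:1])[O-:8].Fc1ccc([C:6]#[CH:3])cc1`

The methylene carbon C1 is double-bonded to N7, which also bears the negatively charged oxygen O8 and a cyclopropyl group. In the other partner, the terminal alkyne carbon C3 carries one hydrogen and C6 carries the para-fluorophenyl ring. The drawn reaction is `C1CC1[N+:7](=[CH2:1])[O-:8].Fc1ccc([C:6]#[CH:3])cc1>>Fc1ccc([C:6]2=[CH:3][O:8][N:7](C3CC3)[CH2:1]2)cc1`. Two bonds form, C1-C6 and O8-C3, and they close a five-membered ring. C1-N7 drops to a single bond, and C6-C3 drops to a double bond. The step drawn here, read from left to right, is a 1,3-dipolar cycloaddition of a nitrone to an alkyne.

The forecaster reasoned that the unsubstituted carbon C1 would make the nitrone a reactive dipole. It thought the cyclopropyl group would be a spectator with only mild donation. The aryl ring should stabilize charge building at C6. The forecaster expected a cost from placing the aryl group at the forming bond to C1, but it judged that this penalty would be small for a methylene nitrone. The forecaster reasoned that an alkyne would be a poorer partner than an alkene because its linear geometry must bend. Some conjugation of the triple bond should also be lost on the way to the saddle point. For the overall energy, the forecaster expected the products to lie below the separated reactants. It reasoned that two pi bonds would give way to two new sigma bonds. It argued that the ring would keep an alkene and that this would make addition to an alkyne more exothermic than addition to an alkene.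

Any height needs a convention: energies are given in electronic energy at ωB97M-V/def2-TZVP//B3LYP-D3(BJ)/def2-SVP in the gas phase and a barrier is counted from the separated molecules, unless something else is named. The calculation places the saddle point at a 15.1 kcal/mol barrier above the separated molecules, in electronic energy at ωB97M-V/def2-TZVP//B3LYP-D3(BJ)/def2-SVP in the gas phase. As for this height, the blind forecast of 17.0 kcal/mol for the barrier in electronic energy above the separated molecules at ωB97M-V/def2-TZVP//B3LYP-D3(BJ)/def2-SVP in the gas phase lies 1.9 kcal/mol over the calculated value and counts as a hit. The other starting point yields a 20.2 kcal/mol barrier above the complex of the two partners, in electronic energy at ωB97M-V/def2-TZVP//B3LYP-D3(BJ)/def2-SVP in the gas phase. How far apart do the two starting points lie? Counted from the complex of the two partners the barrier in electronic energy at B3LYP-D3(BJ)/def2-SVP in the gas phase is 7.2 kcal/mol higher than counted from the separated molecules. The depth of the complex is no sharp number here: in a double-zeta basis close partners borrow each other's basis functions, and that lowers both the complex and the transition state by a few kcal/mol against the separated molecules.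

Turning to the level of theory, with the saddle point and the minima on both sides kept as optimised at B3LYP-D3(BJ)/def2-SVP, the barrier in electronic energy above the separated molecules in the gas phase comes to 10.6 kcal/mol at B3LYP-D3(BJ)/def2-SVP, 14.9 kcal/mol at M06-2X/6-311+G(d,p), 9.0 kcal/mol at PBE0-D3(BJ)/def2-SVP, 16.9 kcal/mol at ωB97X-D/def2-TZVP and 15.1 kcal/mol at ωB97M-V/def2-TZVP. Shift by shift, going from B3LYP-D3(BJ)/def2-SVP to M06-2X/6-311+G(d,p)//B3LYP-D3(BJ)/def2-SVP, in electronic energy in the gas phase, raises the barrier, counted from the separated molecules, by 4.3 kcal/mol. In the same comparison, going from B3LYP-D3(BJ)/def2-SVP to PBE0-D3(BJ)/def2-SVP//B3LYP-D3(BJ)/def2-SVP, in electronic energy in the gas phase, lowers the barrier, counted from the separated molecules, by 1.6 kcal/mol, and going from B3LYP-D3(BJ)/def2-SVP to ωB97X-D/def2-TZVP//B3LYP-D3(BJ)/def2-SVP, in electronic energy in the gas phase, raises the barrier, counted from the separated molecules, by 6.3 kcal/mol.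

Solvent enters through continuum models: going from the gas phase to a conductor-like polarizable continuum model of acetonitrile at B3LYP-D3(BJ)/def2-SVP, in electronic energy, raises the barrier, counted from the separated molecules, by 2.8 kcal/mol, and going from the gas phase to the SMD (solvation model based on density) continuum model of acetonitrile at B3LYP-D3(BJ)/def2-SVP, in electronic energy, raises the barrier, counted from the separated molecules, by 1.9 kcal/mol. For the other solvent, going from the gas phase to a conductor-like polarizable continuum model of toluene at B3LYP-D3(BJ)/def2-SVP, in electronic energy, raises the barrier, counted from the separated molecules, by 1.6 kcal/mol, and going from the gas phase to the SMD (solvation model based on density) continuum model of toluene at B3LYP-D3(BJ)/def2-SVP, in electronic energy, raises the barrier, counted from the separated molecules, by 1.3 kcal/mol.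

The path ends with a -39.8 kcal/mol reaction energy between the minima at the two ends of the path, in electronic energy at B3LYP-D3(BJ)/def2-SVP in the gas phase. The single-point energies give a -41.7 kcal/mol reaction energy between the minima at the two ends of the path, in electronic energy at ωB97M-V/def2-TZVP//B3LYP-D3(BJ)/def2-SVP in the gas phase. The two sides show a -50.3 kcal/mol reaction energy between the separate, relaxed molecules of the two sides, in electronic energy at ωB97M-V/def2-TZVP//B3LYP-D3(BJ)/def2-SVP in the gas phase. The blind forecast of -49.0 kcal/mol for the reaction energy in electronic energy between the separate, relaxed molecules of the two sides at ωB97M-V/def2-TZVP//B3LYP-D3(BJ)/def2-SVP in the gas phase lies 1.3 kcal/mol over the calculated value and counts as a hit.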